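`COC[N+:1]([BH3-:4])=[CH2:8]`

Which bonds have to be made and broken among B4, H4 and C8 in `COC[N+:1]([BH3-:4])=[CH2:8]>>COC[N:1]([BH2:4])[CH3:8]`?

As drawn, from left to right, this step is a hydride shift from boron to carbon in the Lewis adduct of a borane and an imine. The step starts from the Lewis adduct of the borane and the imine, and the B-N bond stays; the saddle point and the path are computed here for that adduct alone, in the gas phase.

H4-C8 forms, B4-H4 breaks, and H4 passes from B4 to C8. C8-N1 drops to a single bond in the same step.

What does the reactant carry at these atoms? B4 holds three hydrogens, H4 among them, and a negative formal charge, and its remaining bond goes to N1. N1 holds a positive formal charge, a double bond to C8 and a methoxymethyl group. C8 is a methylene end with two hydrogens.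

And the product? B4 holds two hydrogens and N1, three bonds in all, with no formal charge. N1 is neutral, with single bonds to B4, C8 and the methoxymethyl group. C8 is now a methyl group, with the former H4 among its three hydrogens.

Barriers are told in electronic energy, at B3LYP-D3(BJ)/def2-SVP; no structure was relaxed in a solvent model: each such model acts on the gas-phase geometries as they are; every barrier is taken from the reactant at its lowest located minimum. From the gas phase to a conductor-like polarizable continuum model of acetonitrile this step's barrier goes from 30.1 kcal/mol to 32.9 kcal/mol: the change of medium shifts the barrier by +2.8 kcal/mol.

Taking the 108 counted steps of the class together, the shifts centre on a median of +2.7 kcal/mol, with eight of ten inside +1.9 kcal/mol to +3.3 kcal/mol; this step belongs to those counted and lies within that span.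

Turning to a further step of this class, its barrier in the gas phase plus 2.7 kcal/mol stands for the one in the conductor-like model of acetonitrile, in most cases within 0.8 kcal/mol (so far does the span reach from its median); no error of a continuum model is in that margin, only the spread of the shift. On the present step 30.1 kcal/mol plus 2.7 kcal/mol comes out at 32.8 kcal/mol; in the conductor-like model of acetonitrile the calculation finds 32.9 kcal/mol, so that 0.1 kcal/mol lies between the two, inside the margin; the barrier in the gas phase, left as it is, lies 2.8 kcal/mol from the value computed in the conductor-like model of acetonitrile.

How often such an estimate holds was counted on some computed cases of the class; for further cases it may hold less often.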